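`O=[C:4]1[CH2:2][C@@:1](c2ccccc2)(c2ccc(F)cc2)[O:6]1>>O=[C:4]=[O:6].Fc1ccc([C:1](c2ccccc2)=[CH2:2])cc1`

`O=[C:4]1[CH2:2][C@:1](c2ccccc2)(c2ccccc2F)[O:6]1>>O=[C:4]=[O:6].Fc1ccccc1[C:1](c1ccccc1)=[CH2:2]`

The two reactions shown share their class: either one, taken from left to right as drawn, is a loss of carbon dioxide from a beta-lactone ([2+2] cycloreversion to an alkene).

Draw the two side by side and the core is the same in both. The left-hand side of each reaction is one molecule, built on a four-membered ring of C1, C2, C4 and O6. C1 carries a phenyl group and a fluorophenyl group, C2 is a methylene carbon, and C4 is the carbonyl carbon, with its own oxygen outside the ring. O6 links C4 back to C1. The right-hand side of each reaction is two molecules: carbon dioxide, which holds C4, O6 and the carbonyl oxygen, and an alkene, which holds C1 and C2, with a methylene end at C2 and both aromatic groups on C1.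

The bond changes are shared by both members. C2-C4 breaks and C1-O6 breaks, and the ring is gone on the right-hand side. C1-C2 rises to a double bond, and O6-C4 rises to a double bond.

The one change from member to member is the place of the fluorine on its aromatic ring. The fluorophenyl group sits directly on C1, an atom whose bonds change, on both sides of each reaction. In the 4-fluorophenyl member the fluorine stands on the ring carbon opposite the one joined to C1. In the 2-fluorophenyl member it stands on the ring carbon next to the one joined to C1. In neither member is the fluorine bonded to an atom whose bonds change.

What is compared throughout is the electronic reaction energy at B3LYP-D3(BJ)/def2-SVP; in the solvent model no structure is relaxed again: reactants and products stand as optimised in the gas phase; lower means more negative or less positive, and a lower member is named only where the two differ by more than 1.0 kcal/mol; either member's reaction energy is a difference between the separate, relaxed molecules of the two sides: right-hand side less left-hand side.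

In the gas phase the 4-fluorophenyl member shows a reaction energy of -12.1 kcal/mol, the 2-fluorophenyl member one of -9.8 kcal/mol, so that the 4-fluorophenyl member lies 2.3 kcal/mol lower.

The 4-fluorophenyl member's reaction energy in a conductor-like polarizable continuum model of acetonitrile amounts to -9.6 kcal/mol, the 2-fluorophenyl member's to -8.8 kcal/mol: a difference of 0.8 kcal/mol, too close to call.

The 2-fluorophenyl member's reaction energy less the 4-fluorophenyl member's equals the energy of an exchange on paper, in which the 2-fluorophenyl member's reaction runs forwards and the 4-fluorophenyl member's backwards.

The shifts from the gas phase to the conductor-like model of acetonitrile are +2.5 kcal/mol (the 4-fluorophenyl member) and +1.0 kcal/mol (the 2-fluorophenyl member); the difference reads +2.3 kcal/mol in the gas phase and +0.8 kcal/mol in the conductor-like model of acetonitrile and so changes by 1.5 kcal/mol.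

For 196 pairs from 106 reactions of the class, by size, reaction energies shift by 2.7 kcal/mol in the median and differences change by 0.6 kcal/mol; eight in ten differences change by no more than 1.0 kcal/mol; 140 pairs can be ranked in the gas phase, and in the conductor-like model of acetonitrile the ranking is unchanged in 120, reversed in none and lost, as too close, in 20; this pair is part of that count.

For one more pair from the class, carry the difference in the gas phase over unchanged; eight times out of ten the difference in the conductor-like model of acetonitrile lies within 1.0 kcal/mol of that; the ranking is kept in 120 of 140 ranked pairs; one reaction energy alone shifts by 2.7 kcal/mol in the median, at least double the 0.6 kcal/mol of a difference; the accuracy of the continuum model is not what these counts test.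

This pair's own difference changes by 1.5 kcal/mol between the two settings, outside the rule's 1.0 kcal/mol; in the gas phase the lower reaction energy belongs to the 4-fluorophenyl member; in the conductor-like model of acetonitrile the call is too close.

How often such an estimate holds was counted on some computed cases of the class; for further cases it may hold less often.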